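How close can someone get to the barrier and the stretched bonds of this step from the drawn structures alone?

Let us begin with what the forecaster had. It could see the structures, the bonds that change, the level, the medium and what was asked. It could see no number of the calculation. The step as drawn is `C(c1cc(Cl)ccc1)N([C:4](=[O:9])[O:5][C:8](C)(C)[CH3:6])C(Nc1ncnc(c1)-n1cccn1)=S>>C[C:8](C)=[CH2:6].[OH:9][C:4](N(Cc1cc(ccc1)Cl)C(=S)Nc1cc(-n2nccc2)ncn1)=[O:5]`. The drawing shows a loss of isobutene from a tert-butyl carbamate.

Read the structures first. In the reactant, C8 carries three methyl carbons, one of them C6, which bears H6. C8 is bonded to O5, and O5 to the carbonyl carbon C4, which carries O9. The nitrogen on C4 also bears a benzyl group with a chlorine on its ring, and a thiocarbonyl group that joins it to an amino group on a pyrimidine ring. Between the two sides O9-H6 forms, C8-O5 breaks and C6-H6 breaks. C8-C6 turns into a double bond, O5-C4 turns into a double bond, and C4-O9 becomes single.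

The forecaster pictured O9 reaching over to H6 as C8-O5 breaks. It reasoned that the transition state should be strongly polarised in the gas phase. It expected tertiary carbocation character at C8 and carboxylate-like character in the carbamate unit. The forecaster inferred that the elimination should be highly asynchronous. It expected C8-O5 to be stretched well beyond its normal length and C6-H6 to be only moderately stretched.

For the barrier, the forecaster reasoned that the nitrogen lone pair should be shared with the thiocarbonyl group and should donate less to the carbamate carbonyl. It argued that this should make the carbamate a better leaving group and should make O9 slightly less basic. It judged that the first effect should outweigh the second because C8-O5 cleavage should be the furthest advanced change. It expected a barrier somewhat below that of a simple tert-butyl ester or carbamate. It also reasoned that the frozen rotors of the cyclic transition state should be largely offset by the loosening of the breaking bond. The forecaster concluded that the free energy barrier should lie close to the electronic one.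

Now to the calculation. The origin of both energies and geometries is OrbMol v2, a neural network potential. The potential mimics ωB97M-V with def2-TZVPD. Each electronic energy holds a correction from a small network taught on like steps at the potential's target DFT level. Barriers start from the starting minimum, as gas-phase free energy (Grimme's treatment of low modes, at 298 K and 1 atm).

This step has a barrier of 33.6 kcal/mol, and the blind forecast of 34.0 kcal/mol for the barrier proved 0.4 kcal/mol too high. For the whole step the calculation also has an energy of reaction of 10.8 kcal/mol between the two end minima, the products lying together as one complex. The barrier belongs to one starting conformer.

Next come the bonds. GFN2-xTB provided the bond orders, of Wiberg's kind. Around the carbamate carbon, the saddle point shows a C4-O9 bond order of 1.38 at the transition state and an O5-C4 bond order of 1.52. In the alkene part, the computed structure has a C8-C6 bond order of 1.37. For the bond to the carbonyl oxygen, the same structure has an O9-H6 bond order of 0.24 and O9-H6 at 1.47 Å in the transition structure. The product carries O9-H6 measuring 0.98 Å at the product end.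

Turn to the carbon-oxygen bond that breaks. The saddle point has a C8-O5 bond order of 0.11. The reactant has C8-O5 of length 1.48 Å in the path's first minimum. The computed saddle point shows a C8-O5 length of 2.36 Å at the transition state, and the forecast of 2.40 Å for C8-O5 ended up 0.04 Å too long.

That leaves the carbon-hydrogen bond that breaks. Its value at the saddle point is a C6-H6 bond order of 0.57. The reactant shows C6-H6 of length 1.09 Å at the path's reactant end. The saddle point shows C6-H6 at 1.23 Å in the transition structure, and the guess of 1.28 Å for C6-H6 was 0.05 Å too long. The correction enters the electronic energy only, and the thermal terms are the potential's own.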